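The bonds that have to be made and broken stand in the reaction as drawn, `CC(=O)O[C:8]1=[CH:9][CH:5]=[CH:4][C@@:1]1(C)[CH:6]=O>>CC(=O)O[C@:8]1([CH:6]=O)[CH:9]=[CH:5][CH:4]=[C:1]1C`: C6-C8 forms and C6-C1 breaks. As drawn, from left to right, this step is a [1,5]-sigmatropic shift of an acyl group around a cyclopentadiene ring. The reactant is built on a five-membered carbon ring, which runs through C1, C4, C5, C9 and C8 and back to C1. C1 is the one ring atom with four single bonds. It is a stereocentre as drawn, and beyond its two ring neighbours, C4 and C8, it bears a methyl group and a formyl group, whose carbon is C6. C8 bears an acetoxy group, attached through the ester oxygen, and carries no hydrogen. C9, C5 and C4 each bear one hydrogen and nothing else beyond the ring. The two ring double bonds are C8-C9 and C5-C4, and C9-C5 is the single bond between them. C1 and C8 are directly bonded in the ring, so C6 changes its point of attachment between two adjacent ring atoms. C6 keeps its own oxygen and its hydrogen on both sides of the arrow. The ring bonds change as well: C8-C9 drops to a single bond, C5-C4 drops to a single bond, C1-C4 rises to a double bond and C9-C5 rises to a double bond. In the product the saturated ring atom is C8, now a stereocentre that bears both the acetoxy group and the formyl group, and C1, left with its methyl group, is a doubly bonded ring carbon. Both barriers count from the reactant at its lowest located minimum, at B3LYP-D3(BJ)/def2-SVP in the gas phase, with geometries and harmonic frequencies of that level; in this class one molecule passes through the saddle point. Vibrations keep half a quantum each even at absolute zero: the zero-point energy; its change on the way to the saddle point goes into the barrier. The barrier goes from 15.4 kcal/mol in electronic energy to 14.3 kcal/mol with zero-point energy: by -1.1 kcal/mol. Over 145 counted reactions of the class: a median of -1.0 kcal/mol, -1.5 kcal/mol to -0.8 kcal/mol for four in five. What to try on a further reaction of the class: take off 1.0 kcal/mol, allow a margin of 0.5 kcal/mol; at least four cases in five stayed inside that. Here: 15.4 kcal/mol less 1.0 kcal/mol leaves 14.4 kcal/mol, against 14.3 kcal/mol computed: 0.1 kcal/mol apart, inside the margin.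

How often such an estimate holds was counted on some computed cases of the class; for further cases it may hold less often.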